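`[H]/[N:8]=[CH:2]/[C:1](C)(O)[OH:9]`

C1 carries a methyl group and two hydroxyl groups, one of which is the O9 hydroxyl, and it is bonded to C2. C2 bears one hydrogen and is the carbon of an imine, joined by its double bond to N8, which bears a hydrogen of its own. The step is drawn as `[H]/[N:8]=[CH:2]/[C:1](C)(O)[OH:9]>>C[C:1]1(O)[NH:8][CH:2]1[OH:9]`. Read from left to right, the drawing names three bonds that must be made or cut. C1-N8 forms, C2-O9 forms and C1-O9 breaks, while C2-N8 drops to a single bond. O9 therefore moves from C1 to C2, and the product holds a three-membered ring of two carbons and one nitrogen. C1 keeps its methyl group and its other hydroxyl group. At the transition state the reacting atoms form a ring of four atoms.

From the structures alone, the forecaster pictured a shift of a hydroxyl group coupled to a ring closure. The forecaster reasoned that the hydroxyl group left on C1 would stabilise the centre exposed by the loss of O9. The forecaster concluded that C1-O9 would change before C2-O9. N8 would then swing toward C1, and C2 would accept O9 as the C1-N8 bond developed. The path should therefore run in two stages. The first stage would be the cleavage of C1-O9 with N8 approaching. The second stage would lie past the saddle point, where C2-O9 would form. The forecaster argued that the barrier would have to pay for a broken carbon-oxygen bond, a lost imine pi bond and a new three-membered ring. The forecaster assumed a product less stable than the reactant, and it concluded that the transition state would resemble that product and lie late.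

For the path itself, what follows is electronic energy at B3LYP-D3(BJ)/def2-SVP in the gas phase wherever nothing else is named, with each barrier counted from the minimum at the reactant end of the path. Bond orders are Wiberg bond orders in the IAO basis and charges are IAO charges. The opening point of the stretch calls for a look at where O9 stands between C1 and C2, and at the distance from N8 to C1. 1% into the stretch of the path in which the bonds change, the electronic energy at B3LYP-D3(BJ)/def2-SVP in the gas phase stands at 17.2 kcal/mol above the minimum at the reactant end of the path; C1-N8 is 2.39 Å long (bond order 0.03), C2-O9 is 2.13 Å long (0.07), C1-O9 is 1.56 Å long (0.83).

How high does the path go, and where does its summit stand? The transition state lies at 46% of the stretch of the path in which the bonds change. The calculation gives a barrier of 67.3 kcal/mol in electronic energy above the minimum at the reactant end of the path at B3LYP-D3(BJ)/def2-SVP in the gas phase. Beside it stands a barrier of 69.0 kcal/mol in electronic energy above the minimum at the reactant end of the path at ωB97M-V/def2-TZVP//B3LYP-D3(BJ)/def2-SVP in the gas phase. For the height, the blind forecast of 55.0 kcal/mol for the barrier in electronic energy above the minimum at the reactant end of the path at B3LYP-D3(BJ)/def2-SVP in the gas phase was 12.3 kcal/mol too low. As to where that summit stands among the bond changes, the blind forecast that the transition state would be late does not hold: judged by how far the bond changes have come, the transition state is central.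

The saddle point can also be read bond by bond. At the transition state, C1-O9 is further along than C1-N8, and at the transition state, C1-N8 is less advanced than C2-O9. Do the bonds change together, or one after the other? Along the path C1-N8 lags behind C1-O9, and along the path C2-O9 changes before C1-N8. On the pair of carbon-oxygen bonds, the blind forecast that C1-O9 would change before C2-O9 along the path stays open: the calculation does not settle it. The forecast that the path would run in two stages does not hold: the path runs in one stage.

The next place to look is a point beyond the saddle, at the same three contacts. 75% into the stretch of the path in which the bonds change, the electronic energy at B3LYP-D3(BJ)/def2-SVP in the gas phase stands at 55.6 kcal/mol above the minimum at the reactant end of the path; C1-N8 is 2.06 Å long (bond order 0.56), C2-O9 is 1.43 Å long (0.89), C1-O9 is 2.40 Å long (0.06). The point at 75% of that stretch is not the path's end: its energy stands 40.7 kcal/mol above the minimum at the product end of the path. The step has a reaction energy of 14.9 kcal/mol in electronic energy between the minima at the two ends of the path at B3LYP-D3(BJ)/def2-SVP in the gas phase.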